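I have `[H]/N=[CH:7]/[C:3](O)=[CH:8]\[NH:9]C>>[H]/N=[CH:7]/[NH:9]C.O[C:3]#[CH:8]` in front of me, and I begin with the bonds it makes and breaks. N9-C7 forms. C3-C7 breaks. N9-C8 breaks. That is one new bond and two lost ones. C3-C8 is drawn double in the reactant and triple in the product.

Now the substituents. C3 carries the hydroxyl group, and C8 carries one hydrogen. N9 carries a methyl group and one hydrogen, and it starts on C8. C7 carries one hydrogen and a nitrogen joined to it by a double bond. So the methylamino group moves from C8 to C7, and the molecule comes apart into two molecules. One holds C7 and N9. The other holds C3, C8 and the hydroxyl group.

At the saddle point the reacting atoms C3, C7, N9 and C8 form a ring of four atoms. I take that saddle point and the minima on both sides as B3LYP-D3(BJ)/def2-SVP optimised them. Every other level is a single point on those geometries.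

Three questions stay open. What does a change of level do to the barrier of this step? How high is the barrier at each level? And what reaction energy does each level give? I need a convention before any number. Barriers are counted from the minimum at the reactant end of the path; unless something else is named they are given in electronic energy, in the gas phase, at B3LYP-D3(BJ)/def2-SVP.

I take the shifts before the barriers. I begin with the dispersion term: at B3LYP-D3(BJ)/def2-SVP, in electronic energy, the D3(BJ) dispersion term lowers the barrier, counted from the minimum at the reactant end of the path, by 1.1 kcal/mol. Next comes the level with another functional and another basis set: going from B3LYP-D3(BJ)/def2-SVP to M06-2X/def2-TZVP//B3LYP-D3(BJ)/def2-SVP, in electronic energy in the gas phase, raises the barrier, counted from the minimum at the reactant end of the path, by 2.9 kcal/mol.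

Now the barriers themselves, in the same sequence of levels, with the geometry's own level at the head. Keeping the structures of the saddle point and of the minima on both sides as B3LYP-D3(BJ)/def2-SVP gave them, the barrier in electronic energy above the minimum at the reactant end of the path in the gas phase is 94.6 kcal/mol at B3LYP-D3(BJ)/def2-SVP, 95.7 kcal/mol at B3LYP/def2-SVP and 97.5 kcal/mol at M06-2X/def2-TZVP.

Now the reaction energies, in that sequence again. The step carries a 24.1 kcal/mol reaction energy in electronic energy between the minima at the two ends of the path at B3LYP-D3(BJ)/def2-SVP in the gas phase. Beside it I write a 23.6 kcal/mol reaction energy in electronic energy between the minima at the two ends of the path at B3LYP/def2-SVP//B3LYP-D3(BJ)/def2-SVP in the gas phase. The closing entry is a 22.6 kcal/mol reaction energy in electronic energy between the minima at the two ends of the path at M06-2X/def2-TZVP//B3LYP-D3(BJ)/def2-SVP in the gas phase.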